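`CC(=O)/[CH:10]=[N+:4](/C)[CH2-:8].FC(F)(F)[CH:3]=[CH2:5]>>CC(=O)[C@H:10]1[N:4](C)[CH2:8][C@@H:3](C(F)(F)F)[CH2:5]1`

`C/[N+:4]([CH2-:8])=[CH:10]/[C:6](C)=[O:2].C[Se][CH:3]=[CH2:5]>>C[Se][C@@H:3]1[CH2:8][N:4](C)[C@H:10]([C:6](C)=[O:2])[CH2:5]1`

One class holds both reactions shown: taken from left to right as drawn, either one is a 1,3-dipolar cycloaddition of an azomethine ylide to an alkene.

One group separates the two drawings: C3 of the alkene carries a trifluoromethyl group in the trifluoromethyl member and a methylseleno group in the methylseleno member. The left-hand side of each member holds two molecules. One is that alkene, with its double bond between C3 and C5. The other is the same azomethine ylide in both, with a formal plus charge on N4, a formal minus charge on C8, a double bond between N4 and C10, and an acetyl group on C10.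

The right-hand side of each member is one molecule, a saturated five-membered ring with one nitrogen in it. The ring runs N4, C8, C3, C5, C10. Two bonds are new there: C10-C5 and C8-C3. C5-C3 drops to a single bond. The carbon-nitrogen double bond of the ylide is a single bond on the right-hand side, and the formal charges are gone. No bond is lost outright.

The changed group stands on C3, an atom whose bonds change. On the left-hand side that atom is an end of the alkene; on the right-hand side it is a ring carbon with C8 and C5 as neighbours. The other new bond, C10-C5, starts from C5, the atom next to C3.

A reaction energy is, for both members, the difference between the separate, relaxed molecules of the two sides, left-hand side subtracted from right-hand side; the same structures, optimised at B3LYP-D3(BJ)/def2-SVP, are used for both kinds of energy, and the harmonic frequencies come from that level; lower means further towards the negative; at 1.0 kcal/mol or less apart, two reaction energies are too close to call; the level B3LYP-D3(BJ)/def2-SVP and the gas phase are common to the four reaction energies; the conditions behind a free energy are an ideal gas at 1 atm for each molecule, and 298.15 K; both reactions join two molecules into one; the entropy lost with the free motion of two molecules enters only the free energy, with a plus sign. In electronic energy, -53.2 kcal/mol is computed as the reaction energy of the trifluoromethyl member, -50.1 kcal/mol as that of the methylseleno member: a difference of 3.1 kcal/mol, and the trifluoromethyl member lies lower. For the reaction energy in free energy the calculation returns -34.9 kcal/mol for the trifluoromethyl member and -32.5 kcal/mol for the methylseleno member: the trifluoromethyl member is lower in reaction energy by 2.4 kcal/mol. Subtracting the trifluoromethyl member's reaction energy from the methylseleno member's gives the energy of a formal exchange: the methylseleno member's reaction forwards, the trifluoromethyl member's backwards. Between electronic energy and free energy the shifts in reaction energy are +18.3 kcal/mol for the trifluoromethyl member, +17.6 kcal/mol for the methylseleno member: the difference goes from +3.1 kcal/mol to +2.4 kcal/mol, a change of 0.7 kcal/mol. For this class the count runs over 381 pairs, which draw on 354 reactions: a reaction energy shifts by 18.6 kcal/mol in the median, a difference by 0.5 kcal/mol (sizes only); eight in ten differences change by 1.0 kcal/mol at most; a lower member can be named in electronic energy in 298 pairs: in free energy the same member is lower in 278, the other in none, and the call is too close in 20; this pair was itself counted. On a further pair from this class, estimate the difference in free energy by the one in electronic energy; eight times out of ten the two lie within 1.0 kcal/mol; the ranking is kept in 278 of 298 ranked pairs; for a single reaction energy the median shift is 18.6 kcal/mol, two times the difference's 0.5 kcal/mol or more; agreement between the two settings is counted; the accuracy of the harmonic treatment is a separate matter. The rule, applied to this pair, misses by 0.7 kcal/mol, within the 1.0 kcal/mol allowed; the trifluoromethyl member stays the lower member, in electronic energy and in free energy.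

How often such an estimate holds was counted on some computed cases of the class; for further cases it may hold less often.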